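The forecaster could see the structures of the two molecules and of the product, the bonds that change, the level of theory and the medium. It could see no number of the calculation: no barrier, no length, no bond order. The step as drawn is `COC(=O)[C:7](C(=O)OC)=[N+:4]=[N-:9].c1coc([C:3]#[CH:2])n1>>COC(=O)[C:7]1(C(=O)OC)[N:4]=[N:9][C:3](c2ncco2)=[CH:2]1`. The step drawn here, read from left to right, is a 1,3-dipolar cycloaddition of a diazo compound to an alkyne. Partner A is `COC(=O)[C:7](=[N+:4]=[N-:9])C(=O)OC`, which bears N4, C7 and N9, and partner B is `[CH:2]#[C:3]c1ncco1`, which bears C2 and C3.

In partner A, C7 carries two ester groups and is joined through N4 to the terminal nitrogen N9. In partner B, the alkyne runs from the terminal carbon C2, which carries a hydrogen, to C3, which bears the oxazole ring. Two bonds form, C7-C2 and N9-C3, and the drawn product holds a ring of five atoms: C7, N4, N9, C3 and C2. In that product N4 and N9 are joined by a double bond, and so are C3 and C2, while C7-N4 has dropped from a double to a single bond and C7 keeps both ester groups.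

The forecaster reasoned that the two ester groups on C7 would pull electron density out of the diazo system. It expected partner A to react mainly through a low-lying unoccupied orbital concentrated on C7. The forecaster judged the alkyne to be only weakly polarized, and it expected the larger coefficient of the filled orbital on the terminal carbon C2. These two points should favour the bond between C7 and C2, so the forecaster inferred that C7-C2 would be the shorter forming bond at the transition state. It guessed a length for each forming bond, with N9-C3 the longer of the two.

The forecaster thought a diazo compound with two ester groups would be a sluggish dipole. An alkyne was thought to be a less reactive partner than an activated alkene. The forecaster concluded that the orbital match between the partners would be mediocre, and it guessed a definite barrier from these points. The forecaster reasoned that two pi bonds would give way to two new single bonds, and it expected a strongly exothermic step. It concluded that the transition state would be central.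

What the calculation holds can now be taken in turn: the climb, the lengths of the forming bonds, and the state of the changing bonds at the saddle point. For the energies, unless the sentence names something else, read every energy as electronic energy at PBE0-D3(BJ)/def2-TZVP on geometries from B3LYP-D3(BJ)/def2-SVP in the gas phase and every barrier as measured from the separated molecules. For the climb to the saddle point the calculation gives a barrier of 17.0 kcal/mol above the separated molecules, in electronic energy at PBE0-D3(BJ)/def2-TZVP//B3LYP-D3(BJ)/def2-SVP in the gas phase. The blind forecast of 22.0 kcal/mol for the barrier in electronic energy above the separated molecules at PBE0-D3(BJ)/def2-TZVP//B3LYP-D3(BJ)/def2-SVP in the gas phase proved 5.0 kcal/mol too high. Between the two ends of the step stands a -46.2 kcal/mol reaction energy between the separate, relaxed molecules of the two sides, in electronic energy at PBE0-D3(BJ)/def2-TZVP//B3LYP-D3(BJ)/def2-SVP in the gas phase.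

The shape of the path comes next: along the path the bonds change in one stage, and the saddle point carries a single imaginary frequency of 454i cm-1. The optimised structure at that point has C7-C2 measuring 2.16 Å at the transition state. The forecast of 2.25 Å for C7-C2 proved 0.09 Å too long, which counts as a hit. The carbon-nitrogen contact appears as N9-C3 measuring 2.26 Å. The forecast of 2.55 Å for N9-C3 proved 0.29 Å too long. For comparison, the closed ring has C7-C2 measuring 1.49 Å at the product end of the path and N9-C3 measuring 1.43 Å. In the motion across the saddle point, C7-C2 makes up 58% of the stretching of the two forming bonds in the imaginary mode, and N9-C3 makes up 42% of the stretching of the two forming bonds in the imaginary mode.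

The state of the bonds needs one convention: by bond order is meant the Wiberg bond order in the IAO basis, by charge the IAO charge, at B3LYP-D3(BJ)/def2-SVP. The two forming bonds stand at a C7-C2 bond order of 0.33 at the transition state and an N9-C3 bond order of 0.28. Among the bonds of the diazo group and the alkyne, the computed structure shows a C7-N4 bond order of 1.18, a C2-C3 bond order of 2.41 and an N4-N9 bond order of 2.35. As for progress, C7-C2 has covered 33% of the way to its product bond order, and N9-C3 has covered 26% of the way to its product bond order. On average the two forming bonds stand at 30% of their change in bond order. For the pair of forming bonds the calculation reports a synchronicity of 0.89 at the transition state. On the look of the saddle point as a whole, the blind forecast that the transition state would be central does not hold: the transition state is early.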